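Which bonds change between which atoms in `O=[c:4]1[o:1][n:7][c:6](-[c:5]2ccc(-c3cccnc3)nc2)[o:9]1>>O=[C:4]=[O:1].c1cncc(-c2cc[c:5]([N:7]=[C:6]=[O:9])cn2)c1`, and what does each reacting atom bear on either side of the arrow?

The step drawn here, read from left to right, is a loss of carbon dioxide from a dioxazolone to an isocyanate (the Lossen type).

In the reactant, C6 carries a pyridine ring through the bond C5-C6, and C5 is a carbon of that pyridine. C5 has two unsubstituted ring carbons as neighbours, and one of these joins it to the ring nitrogen. Para to C5 stands the carbon that bears a second pyridine ring, attached through a carbon that is one atom removed from that ring's own nitrogen. Neither pyridine carries any other substituent.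

The atoms C4, O1, N7, C6 and O9 make up the dioxazolone, a five-membered ring. C4 is its carbonyl carbon: it bears an exocyclic oxygen by a double bond and is singly bonded to O1 and to O9. O1 is singly bonded to N7, N7 is double-bonded to C6, and C6 is singly bonded to O9.

Three bonds break in this step: N7-O1, C4-O9 and C5-C6. One bond forms: C5-N7. C5 thus exchanges its carbon partner C6 for the nitrogen N7. C6-O9 rises to a double bond, and O1-C4 rises to a double bond. The two pyridine rings and the bond between them appear unchanged on the right of the arrow.

In the product `O=[C:4]=[O:1]`, C4 stands between two doubly bonded oxygens, O1 and the former exocyclic oxygen. In the product `[O:9]=[C:6]=[N:7][c:5]1ccc(-c2cccnc2)nc1`, the pyridine carbon C5 bears N7, N7 is double-bonded to C6, and C6 is double-bonded to O9.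

In this class one molecule passes through the saddle point; level, geometries and harmonic frequencies: B3LYP-D3(BJ)/def2-SVP; an ideal gas, 298.15 K, 1 atm; barriers count from the reactant at its lowest located minimum.

Added here are the changes in zero-point energy and thermal enthalpy and the entropy term, which is minus the temperature times the change in entropy.

In electronic energy 41.9 kcal/mol, in free energy 37.8 kcal/mol: this reaction's correction comes to -4.1 kcal/mol.

By itself the entropy term is -1.7 kcal/mol: on one molecule's way to the saddle point, translation and nearly all rotation stay as they were.

233 reactions of the class are counted: their median correction is -4.2 kcal/mol, and four of five run from -4.8 kcal/mol to -3.7 kcal/mol; here it lies inside that range.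

For a further reaction of the class: its electronic barrier less 4.2 kcal/mol, margin 0.6 kcal/mol: enough in at least four of five counted reactions.

Here: 41.9 kcal/mol less 4.2 kcal/mol leaves 37.7 kcal/mol, against 37.8 kcal/mol computed: 0.1 kcal/mol apart, inside the margin.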